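How high is the barrier of this step, when one saddle point can be quoted as several different numbers?

Let us begin with the drawing: `c1coc([C:8](CCC/[CH:4]=[CH:2]/[CH:6]=[CH2:1])=[CH2:7])n1>>c1coc([C@@:8]23CCC[C@@H:4]2[CH:2]=[CH:6][CH2:1][CH2:7]3)n1`. C8 carries the oxazolyl group and the methylene end C7. A chain of three methylene groups joins C8 to C4. C4 starts a run of four carbons, C4, C2, C6 and C1, with two double bonds, and C1 is a methylene end. Two bonds form, C1-C7 and C4-C8. C6-C2 rises to a double bond. C1-C6 drops to a single bond, C2-C4 drops to a single bond, and C7-C8 drops to a single bond. The product holds a six-membered ring fused to a five-membered ring.

The step drawn here, read from left to right, is an intramolecular Diels-Alder reaction.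

The forecaster expected the oxazolyl group to add only a small electronic acceleration. The forecaster reasoned that the tether would hold the two partners near each other. It expected the new quaternary centre at C8 to work against the step. The forecaster reasoned that twisting the oxazolyl group out of conjugation would also cost energy. The barrier should then be a little higher than in the most favourable cases. The forecaster reasoned that trading two pi bonds for two sigma bonds would release energy. It expected lost conjugation to offset part of that release.

Now for numbers, and one convention comes before them: unless something else is named, an energy here is an electronic energy at ωB97M-V/def2-TZVP on geometries from B3LYP-D3(BJ)/def2-SVP in the gas phase, and a barrier is counted from the reactant at its lowest located minimum. Counted that way, the calculation gives a barrier in electronic energy above the reactant at its lowest located minimum at ωB97M-V/def2-TZVP//B3LYP-D3(BJ)/def2-SVP in the gas phase that comes to 27.0 kcal/mol. The blind forecast of 27.0 kcal/mol for the barrier in electronic energy above the reactant at its lowest located minimum at ωB97M-V/def2-TZVP//B3LYP-D3(BJ)/def2-SVP in the gas phase was exactly right, which counts as a hit.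

Now walk through the kinds of energy. First comes a barrier in electronic energy with zero-point energy above the reactant at its lowest located minimum at ωB97M-V/def2-TZVP//B3LYP-D3(BJ)/def2-SVP in the gas phase that comes to 27.8 kcal/mol. Then stands a barrier in enthalpy above the reactant at its lowest located minimum at ωB97M-V/def2-TZVP//B3LYP-D3(BJ)/def2-SVP in the gas phase that comes to 26.4 kcal/mol.

The free energy of activation is the free-energy difference between the saddle point and the reactant, the quantity that enters the rate of the step.

The harmonic treatment gives a barrier in free energy (harmonic, 1 atm) above the reactant at its lowest located minimum at ωB97M-V/def2-TZVP//B3LYP-D3(BJ)/def2-SVP in the gas phase that comes to 31.2 kcal/mol. The other standard state brings a barrier in free energy (harmonic, 1 M) above the reactant at its lowest located minimum at ωB97M-V/def2-TZVP//B3LYP-D3(BJ)/def2-SVP in the gas phase that comes to 31.2 kcal/mol. Another treatment of the low modes gives a barrier in free energy (low modes after Grimme, 1 atm) above the reactant at its lowest located minimum at ωB97M-V/def2-TZVP//B3LYP-D3(BJ)/def2-SVP in the gas phase that comes to 30.0 kcal/mol. With the other standard state as well, the calculation has a barrier in free energy (low modes after Grimme, 1 M) above the reactant at its lowest located minimum at ωB97M-V/def2-TZVP//B3LYP-D3(BJ)/def2-SVP in the gas phase that comes to 30.0 kcal/mol.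

Next, keep the geometries and change the method: with the saddle point and the minima on both sides kept as optimised at B3LYP-D3(BJ)/def2-SVP, the barrier in electronic energy above the reactant at its lowest located minimum in the gas phase comes to 20.5 kcal/mol at B3LYP-D3(BJ)/def2-SVP, 20.2 kcal/mol at B3LYP-D3(BJ)/6-31G(d), 18.4 kcal/mol at PBE0-D3(BJ)/def2-SVP and 27.0 kcal/mol at ωB97M-V/def2-TZVP. The shifts come one at a time. Set against B3LYP-D3(BJ)/def2-SVP, B3LYP-D3(BJ)/6-31G(d)//B3LYP-D3(BJ)/def2-SVP moves the barrier, counted from the reactant at its lowest located minimum, by 0.3 kcal/mol, which counts as about the same, both in electronic energy in the gas phase. Set against B3LYP-D3(BJ)/def2-SVP, PBE0-D3(BJ)/def2-SVP//B3LYP-D3(BJ)/def2-SVP lowers the barrier, counted from the reactant at its lowest located minimum, by 2.2 kcal/mol, both in electronic energy in the gas phase.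

Solvent comes last. Going from the gas phase to a conductor-like polarizable continuum model of acetonitrile at B3LYP-D3(BJ)/def2-SVP, in electronic energy, moves the barrier, counted from the reactant at its lowest located minimum, by 0.7 kcal/mol, which counts as about the same, and going from the gas phase to the SMD (solvation model based on density) continuum model of acetonitrile at B3LYP-D3(BJ)/def2-SVP, in electronic energy, moves the barrier, counted from the reactant at its lowest located minimum, by 0.4 kcal/mol, which counts as about the same. Going from the gas phase to a conductor-like polarizable continuum model of toluene at B3LYP-D3(BJ)/def2-SVP, in electronic energy, moves the barrier, counted from the reactant at its lowest located minimum, by 0.4 kcal/mol, which counts as about the same, and going from the gas phase to the SMD (solvation model based on density) continuum model of toluene at B3LYP-D3(BJ)/def2-SVP, in electronic energy, moves the barrier, counted from the reactant at its lowest located minimum, by 0.4 kcal/mol, which counts as about the same.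

That leaves the place where the step leads. The path closes with a reaction energy of -37.7 kcal/mol in electronic energy between the minima at the two ends of the path at ωB97M-V/def2-TZVP//B3LYP-D3(BJ)/def2-SVP in the gas phase. The geometry's own level gives a reaction energy of -32.2 kcal/mol in electronic energy between the minima at the two ends of the path at B3LYP-D3(BJ)/def2-SVP in the gas phase. The two sides also show a reaction energy of -35.5 kcal/mol in electronic energy between the separate, relaxed molecules of the two sides at ωB97M-V/def2-TZVP//B3LYP-D3(BJ)/def2-SVP in the gas phase. The blind forecast of -38.0 kcal/mol for the reaction energy in electronic energy between the separate, relaxed molecules of the two sides at ωB97M-V/def2-TZVP//B3LYP-D3(BJ)/def2-SVP in the gas phase was 2.5 kcal/mol too low.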